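Student: People quote several barriers for one and the same step, so which number is the barrier?

Tutor: Take the bonds that have to be made and broken in `COC(OC)[CH2:7][C:1][N:3](C)C>>COC(OC)/[CH:7]=[CH:1]\[N:3](C)C`: H7-C1 forms and H7-C7 breaks. Now read the left side with care. C1 has two neighbours, C7 and N3, and carries no hydrogen, while N3 bears two methyl groups. C7 holds H7 and a second hydrogen, and it is joined to the carbon with the two methoxy groups. On the right side the former H7 is bonded to C1, and C7-C1 rises to a double bond. As drawn, from left to right, this step is a 1,2-shift of hydrogen in a singlet carbene.

One saddle point lies between these two structures, and your question splits into three smaller ones. How high does that saddle point stand? From which starting point is its height counted? And what becomes of the number when the structures stay fixed and the way of calculating the energy changes?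

A height needs a convention, and we settle it before any number appears: energies are given in electronic energy at ωB97M-V/def2-TZVP//B3LYP-D3(BJ)/def2-SVP in the gas phase, unless something else is named, and a barrier is counted from the reactant at its lowest located minimum. On that convention, the climb to the saddle point comes out as a 35.3 kcal/mol barrier in electronic energy above the reactant at its lowest located minimum at ωB97M-V/def2-TZVP//B3LYP-D3(BJ)/def2-SVP in the gas phase.

Now the starting point. On its reactant side, the path through the saddle point ends in a minimum of its own, and that minimum is a second place to count from. The same saddle point then carries a 33.3 kcal/mol barrier in electronic energy above the minimum at the reactant end of the path at ωB97M-V/def2-TZVP//B3LYP-D3(BJ)/def2-SVP in the gas phase.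

Next comes the level of theory. The structures stay as they are, and the energies alone are worked out anew. Keeping the structures of the saddle point and of the minima on both sides as B3LYP-D3(BJ)/def2-SVP gave them, the barrier in electronic energy above the reactant at its lowest located minimum in the gas phase is 31.9 kcal/mol at B3LYP-D3(BJ)/def2-SVP, 34.4 kcal/mol at B3LYP-D3(BJ)/def2-TZVP, 35.0 kcal/mol at M06-2X/6-31G(d), 32.2 kcal/mol at ωB97X-D/def2-SVP and 35.3 kcal/mol at ωB97M-V/def2-TZVP. Each of these can be set against the level that produced the geometries. In electronic energy in the gas phase, the change from B3LYP-D3(BJ)/def2-SVP to B3LYP-D3(BJ)/def2-TZVP//B3LYP-D3(BJ)/def2-SVP raises the barrier, counted from the reactant at its lowest located minimum, by 2.5 kcal/mol. Likewise, in electronic energy in the gas phase, the change from B3LYP-D3(BJ)/def2-SVP to M06-2X/6-31G(d)//B3LYP-D3(BJ)/def2-SVP raises the barrier, counted from the reactant at its lowest located minimum, by 3.1 kcal/mol. Finally, in electronic energy in the gas phase, the change from B3LYP-D3(BJ)/def2-SVP to ωB97X-D/def2-SVP//B3LYP-D3(BJ)/def2-SVP moves the barrier, counted from the reactant at its lowest located minimum, by 0.3 kcal/mol, which counts as about the same.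

That leaves the place where the step leads, the structure on the right. The path ends with a -30.1 kcal/mol reaction energy in electronic energy between the minima at the two ends of the path at ωB97M-V/def2-TZVP//B3LYP-D3(BJ)/def2-SVP in the gas phase. The step shows a -34.7 kcal/mol reaction energy in electronic energy between the minima at the two ends of the path at B3LYP-D3(BJ)/def2-SVP in the gas phase.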